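`C[C:9]1=[CH:7]C[CH:4]=[CH:3]1.CC(=O)OC[CH:6]=[O:8]>>CC(=O)OC[C@H:6]1[C@H:7]2C[C@H:4]([CH:3]=[C:9]2C)[O:8]1`

`C[C:9]1=[CH:7]C[CH:4]=[CH:3]1.CCC[CH:6]=[O:8]>>CCC[C@@H:6]1[C@@H:7]2C[C@@H:4]([CH:3]=[C:9]2C)[O:8]1`

The two reactions shown share their class: either one, taken from left to right as drawn, is a hetero-Diels-Alder reaction of a diene with a heterodienophile.

The single change between the two structures is the group on C6: an acetoxymethyl group in the acetoxymethyl member, a propyl group in the propyl member. On the left-hand side of each reaction stand two molecules: the same methylcyclopentadiene, with double bonds at C7-C9 and C3-C4 and its methyl group on C9, and an aldehyde whose carbonyl is C6-O8. On the right-hand side stands one molecule, a bicyclic ether. It has two bonds that the left-hand side lacks: C7-C6 and C4-O8. They close a six-membered ring of C6, C7, C9, C3, C4 and O8. Between the two sides, C7-C9, C3-C4 and C6-O8 each drops to a single bond, and C9-C3 rises to a double bond. On the left-hand side the changed group sits directly on the aldehyde carbon C6. On the right-hand side it sits on that same atom, now a ring carbon bonded to C7 and O8. C6 is one of the atoms whose bonds change. The first carbon of the group is bonded to C6, and the rest of the group lies further off.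

Reactants and products keep the structures optimised at B3LYP-D3(BJ)/def2-SVP, at whichever level their energy is computed; two reaction energies within 1.0 kcal/mol of each other are too close to call; otherwise the more negative one is named as the lower; the four reaction energies are electronic energies, computed for the gas phase; right-hand side less left-hand side, taken between the separate, relaxed molecules of the two sides: that is either member's reaction energy.

The acetoxymethyl member has a reaction energy of -5.5 kcal/mol at B3LYP/def2-SVP, the propyl member one of -2.4 kcal/mol; the acetoxymethyl member's reaction energy is the lower of the two, by 3.1 kcal/mol.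

At B3LYP-D3(BJ)/def2-SVP the acetoxymethyl member shows a reaction energy of -12.6 kcal/mol, the propyl member one of -9.2 kcal/mol; the difference comes to 3.4 kcal/mol, and the lower value belongs to the acetoxymethyl member.

The difference, the propyl member's reaction energy less the acetoxymethyl member's, is what a formal exchange would cost or give: the propyl member's reaction forwards together with the acetoxymethyl member's backwards.

The shifts from B3LYP/def2-SVP to B3LYP-D3(BJ)/def2-SVP are -7.1 kcal/mol (the acetoxymethyl member) and -6.8 kcal/mol (the propyl member): the difference goes from +3.1 kcal/mol to +3.4 kcal/mol, a change of 0.3 kcal/mol.

For this class the count runs over 1,499 pairs, which draw on 1,358 reactions: 0.4 kcal/mol is the median size of a difference's change, 6.8 kcal/mol that of a reaction energy's shift; in eight pairs out of ten the change is 1.3 kcal/mol or less; a lower member can be named at B3LYP/def2-SVP in 1,148 pairs: at B3LYP-D3(BJ)/def2-SVP the same member is lower in 1,013, the other in 6, and the call is too close in 129; this pair is one of the pairs counted for the class.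

For one more pair from the class, the difference at B3LYP/def2-SVP serves as the estimate at B3LYP-D3(BJ)/def2-SVP, to within 1.3 kcal/mol eight times out of ten; the lower member stays the lower in 1,013 of 1,148 pairs that can be ranked; single reaction energies are shifted at least twice as much, 6.8 kcal/mol against 0.4 kcal/mol in the median; the accuracy of either level is not what these counts test.

For this pair the rule is off by 0.3 kcal/mol, a miss within the 1.3 kcal/mol that covers eight pairs in ten; the ranking is the same both times: the acetoxymethyl member lies lower at B3LYP/def2-SVP and at B3LYP-D3(BJ)/def2-SVP.

How often such an estimate holds was counted on some computed cases of the class; for further cases it may hold less often.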